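In `CO[C:2]#[CH:6].C[S:1][OH:3]>>CO/[CH:2]=[CH:6]/[S@:1](C)=[O:3]`, the bonds to be made are C2-H3 and C6-S1, and the bond to be broken is O3-H3. As drawn, from left to right, this step is a syn addition of a sulfenic acid to an alkyne over five centres, giving the vinyl sulfoxide. The alkyne `[CH:6]#[C:2]OC` has a triple bond between C2 and C6: C2 carries the methoxy oxygen, and C6 carries a hydrogen. The sulfenic acid `C[S:1][OH:3]` has a sulfur, S1, bearing a methyl group and the hydroxyl oxygen O3, and H3 is bonded to O3. In the product `CO/[CH:2]=[CH:6]/[S@:1](C)=[O:3]`, C2 and C6 are joined by a double bond. C2 bears the methoxy group and the former H3, C6 bears its hydrogen and S1, and S1 bears the methyl group and O3, now the sulfoxide oxygen. The geometries come from B3LYP-D3(BJ)/def2-SVP; the barriers, electronic energies in the gas phase, count from the separated molecules. +6.0 kcal/mol: by so much this step's barrier moves from B3LYP-D3(BJ)/def2-SVP, 9.1 kcal/mol, to ωB97M-V/def2-TZVP, 15.1 kcal/mol. That move has a median of +6.1 kcal/mol in its class (338 steps computed alike) and runs from +5.4 kcal/mol to +6.8 kcal/mol in eight of ten: this step lies inside that span. Take the barrier at B3LYP-D3(BJ)/def2-SVP of a next step computed alike and add the median of its class; the barrier at ωB97M-V/def2-TZVP should lie within 0.7 kcal/mol of that: eight of ten or more of the steps counted came within the allowance. Left as they are, this step's two barriers are 6.0 kcal/mol apart; the sum with the median, 15.2 kcal/mol, is 0.1 kcal/mol off, within the allowance. This step is itself among the 338 steps counted.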